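Question: for the step `FC(F)(F)[C@@H:6]1[CH:8]=[CH:4][O:7]1>>FC(F)(F)/[CH:6]=[CH:8]\[CH:4]=[O:7]`, which bonds change, how high is the barrier, and where on the path does the transition state lie?

Answer: the bond to break is O7-C6, and as drawn no bond forms between atoms that start unbonded. O7-C4 rises to a double bond, C8-C6 rises to a double bond, and C4-C8 drops to a single bond. The reactant `FC(F)(F)[C@@H:6]1[CH:8]=[CH:4][O:7]1` is a four-membered ring with one oxygen atom in it. In that ring C6 is bonded to O7 and C8, C8 to C4 by the drawn double bond, and C4 to O7. The trifluoromethyl group stands on C6, and C6 also carries one hydrogen atom. The product `[O:7]=[CH:4]/[CH:8]=[CH:6]\C(F)(F)F` is an open chain. It runs from C6, which keeps the trifluoromethyl group, over C8 to C4, and C4 holds O7 as the oxygen of an aldehyde group. C8 stays bonded to both C6 and C4, so the carbon skeleton stays in one piece, and only the link from O7 to C6 is lost. The step drawn here, read from left to right, is a four-electron ring opening of a 2H-oxete.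

What remains open lies on the path between these two structures: how high does the barrier stand, where does the transition state come, and in how many stages do the bonds change? For the numbers on that path, barriers are counted from the minimum at the reactant end of the path; unless something else is named they are given in electronic energy, in the gas phase, at B3LYP-D3(BJ)/def2-SVP. For the bonds, bond orders are Wiberg bond orders in the IAO basis and charges are IAO charges.

On the climb, the bond to look at is O7-C6, and at 27% of the stretch of the path in which the bonds change the electronic energy at B3LYP-D3(BJ)/def2-SVP in the gas phase is 21.0 kcal/mol above the minimum at the reactant end of the path, with O7-C6 at 1.79 Å (bond order 0.78). Where does the transition state lie? The transition state comes at 55% of the stretch of the path in which the bonds change, and judged by how far the bond changes have come, the transition state is central. The height of the saddle point comes out as a 29.9 kcal/mol barrier in electronic energy above the minimum at the reactant end of the path at B3LYP-D3(BJ)/def2-SVP in the gas phase. Beside it stands a 33.0 kcal/mol barrier in electronic energy above the minimum at the reactant end of the path at ωB97M-V/def2-TZVP//B3LYP-D3(BJ)/def2-SVP in the gas phase. In how many stages do the bonds change? Along the path the bonds change in one stage. At which place in the stretch does O7-C6 stand at the middle of its change? O7-C6 reaches half of its change at 56% of the stretch of the path in which the bonds change.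

The atoms to look at now are O7 and C6, and at 99% of the stretch of the path in which the bonds change the electronic energy at B3LYP-D3(BJ)/def2-SVP in the gas phase is 12.8 kcal/mol above the minimum at the reactant end of the path, with O7-C6 at 2.28 Å (bond order 0.13). The point at 99% of that stretch is not the path's end: its energy stands 34.7 kcal/mol above the minimum at the product end of the path. The step comes with a reaction energy of -21.9 kcal/mol in electronic energy between the minima at the two ends of the path at B3LYP-D3(BJ)/def2-SVP in the gas phase.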